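The ethyl member: `CC(C)/[CH:1]=[S+:2]/[O-:3].CC[C:5](C)=[CH2:6]>>CC[C@@:5]1(C)[O:3][S:2][C@@H:1](C(C)C)[CH2:6]1`

The ethoxy member: `CC(C)/[CH:1]=[S+:2]/[O-:3].CCO[C:5](C)=[CH2:6]>>CCO[C@@:5]1(C)[O:3][S:2][C@@H:1](C(C)C)[CH2:6]1`

Taken from left to right as drawn, the one reaction is a 1,3-dipolar cycloaddition of a sulfine (a thiocarbonyl oxide) to an alkene and so is the other.

The single change: the ethoxy member has an ethoxy group on C5 where the ethyl member has an ethyl group. On the left-hand side of each member stand two separate molecules. One is the sulfine, with an isopropyl group on C1, a C1-S2 double bond, a formal positive charge on S2 and a formal negative charge on O3. The other is the alkene, with a C6-C5 double bond; C6 is a methylene end, and C5 holds a methyl group and the varied group. On the right-hand side of each stands one neutral molecule, a ring of five atoms: C1, S2, O3, C5, C6. For both members, two bonds form, C1-C6 and O3-C5. C1-S2 drops to a single bond, and C6-C5 drops to a single bond. None of the drawn bonds breaks. The varied group stands on C5 on both sides, directly on an atom whose bonds change. The ethyl member's group is joined to C5 through carbon, the ethoxy member's through its own oxygen. On the right-hand side, that oxygen and ring atom O3 both stand on C5.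

One definition serves both members: right-hand side less left-hand side, taken between the separate, relaxed molecules of the two sides; the reaction energies compared are electronic ones, for the gas phase; the structures of reactants and products were optimised once, at B3LYP-D3(BJ)/def2-SVP, and both levels use them; which member has the lower, that is the more negative, reaction energy is said only for differences above 1.0 kcal/mol.

At B3LYP/def2-SVP the reaction energy of the ethyl member is -37.4 kcal/mol and that of the ethoxy member -39.0 kcal/mol; the ethoxy member's reaction energy is the lower of the two, by 1.6 kcal/mol.

At B3LYP-D3(BJ)/def2-SVP, -46.6 kcal/mol is computed as the reaction energy of the ethyl member, -48.8 kcal/mol as that of the ethoxy member; the difference comes to 2.2 kcal/mol, and the lower value belongs to the ethoxy member.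

The difference, the ethoxy member's reaction energy less the ethyl member's, is itself a reaction energy: that of a formal exchange, the ethoxy member's reaction run forwards and the ethyl member's run backwards.

From B3LYP/def2-SVP to B3LYP-D3(BJ)/def2-SVP, -9.2 kcal/mol is the shift of the ethyl member's reaction energy and -9.8 kcal/mol that of the ethoxy member's: the difference goes from -1.6 kcal/mol to -2.2 kcal/mol, a change of 0.6 kcal/mol.

From 376 reactions of this class 480 pairs were formed and counted: one reaction energy shifts by 9.4 kcal/mol and a pair's difference by 0.5 kcal/mol (median sizes); in eight pairs out of ten the difference changes by 1.2 kcal/mol at most; a lower member is named at B3LYP/def2-SVP in 372 pairs; at B3LYP-D3(BJ)/def2-SVP that member stays lower in 347, gives way in none, and the call is too close in 25; this pair is part of that count.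

Given a further pair from this class, carry the difference at B3LYP/def2-SVP over unchanged; eight times out of ten the difference at B3LYP-D3(BJ)/def2-SVP lies within 1.2 kcal/mol of that; the lower member stays the lower in 347 of 372 pairs that can be ranked; single reaction energies are shifted at least twice as much, 9.4 kcal/mol against 0.5 kcal/mol in the median; the accuracy of either level is not what these counts test.

For this pair the rule is off by 0.6 kcal/mol, a miss within the 1.2 kcal/mol that covers eight pairs in ten; the ranking is the same both times: the ethoxy member lies lower at B3LYP/def2-SVP and at B3LYP-D3(BJ)/def2-SVP.

How often such an estimate holds was counted on some computed cases of the class; for further cases it may hold less often.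

The def2-SVP basis is too small for the bonds of oxidised sulfur. B3LYP-D3(BJ)/def2-SVP puts the reaction energies too low: on the same geometries ωB97M-V/def2-TZVP gives -38.2 kcal/mol for the ethyl member and -39.3 kcal/mol for the ethoxy member.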